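What the forecaster had before it in this case were the structures, the bonds that change, the level, the medium and what was asked; what it lacked was any number of the calculation. The reaction as drawn is `O=C[C:7]([CH:9]=[CH2:1])=[CH2:3].CC/[CH:5]=[N:2]/C>>CC[C@@H:5]1[CH2:3][C:7](C=O)=[CH:9][CH2:1][N:2]1C`. As drawn, from left to right, this step is a hetero-Diels-Alder reaction of a diene with a heterodienophile. Partner A is `[CH2:1]=[CH:9][C:7](=[CH2:3])C=O`, which bears C1, C3, C7 and C9, and partner B is `CC/[CH:5]=[N:2]/C`, which bears N2 and C5. In partner A, C7 bears the formyl group and is joined to C3 and C9, and C9 is joined to C1, so C3 and C1 are the two ends of the diene. In partner B, C5 bears the ethyl group, N2 bears the methyl group, and the two atoms are doubly bonded. Two bonds form, C3-C5 and C1-N2, and a six-membered ring closes in the product. C3-C7, C9-C1 and C5-N2 each drop to a single bond, and C7-C9 rises to a double bond.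

The forecaster reasoned that the formyl group on C7 would make C3 the electron-poor end of the diene and leave C1 the less activated end. It reasoned that N2 would be the electron-rich atom of partner B and C5 the electron-poor one. The forecaster concluded that C3 and C5 would have to pair up as two electron-poor carbons, and it expected little stabilisation from charge transfer. It expected partner B to be sluggish in any case, and it expected the entropic cost of bringing two molecules together to add a further penalty. The forecaster inferred its barrier from these costs. The forecaster expected C1-N2 to be somewhat more advanced than C3-C5 since nitrogen should be the better donor. It thought that C3-C5 would trail as two electrophilic carbons approached one another, and it expected the difference to be slight. It pictured the transition state in the middle of the path.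

The calculation follows the exo path, and along the path the bonds change in one stage. The optimised saddle point has a C3-C5 distance of 2.33 Å at the transition state. The forecast of 2.30 Å for C3-C5 is 0.03 Å shorter than the calculated value and counts as a hit. The same structure has a C1-N2 distance of 2.02 Å. The forecast of 2.12 Å for C1-N2 is 0.10 Å longer than the calculated value and counts as a hit. For comparison, the closed ring has a C3-C5 distance of 1.54 Å at the product end of the path and a C1-N2 distance of 1.45 Å.

Distances alone leave open how far the electrons have moved. The charges are IAO charges and the bond orders are of Wiberg's kind, in the IAO basis, at B3LYP-D3(BJ)/def2-SVP. The new bonds appear as C3-C5 with a bond order of 0.31 at the transition state and C1-N2 with a bond order of 0.43. Within partner A the saddle point has C3-C7 with a bond order of 1.47, C9-C1 with a bond order of 1.44 and C7-C9 with a bond order of 1.31. Partner B shows C5-N2 with a bond order of 1.56. C3-C5 has made 31% of its change in bond order, and C1-N2 has made 42% of its change in bond order. The two forming bonds have made 37% of their change in bond order on average. The blind forecast that the transition state would be central does not hold: the saddle point is early.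

Among the frontier orbitals of the two partners, the gap from the HOMO of partner B to the LUMO of partner A at B3LYP-D3(BJ)/def2-SVP, 4.4 eV, is smaller than the gap from the HOMO of partner A to the LUMO of partner B at B3LYP-D3(BJ)/def2-SVP, 6.9 eV. Energies come next, and unless something else is named, barriers are counted from the separated molecules and given in free energy (harmonic, 1 atm), in the gas phase, at ωB97M-V/def2-TZVP//B3LYP-D3(BJ)/def2-SVP. Reshaping the two partners for the saddle point has its price, and the electronic distortion energy of partner A at B3LYP-D3(BJ)/def2-SVP in the gas phase, 21.5 kcal/mol, is larger than that of partner B, 9.0 kcal/mol. The 21.5 kcal/mol of electronic energy to distort partner A, the 9.0 kcal/mol of electronic energy to distort partner B and the electronic interaction energy of -14.1 kcal/mol between them add up to the barrier of 16.4 kcal/mol in electronic energy above the separated molecules at B3LYP-D3(BJ)/def2-SVP in the gas phase. The step as a whole has a reaction energy that comes to -17.7 kcal/mol in free energy (harmonic, 1 atm) between the separate, relaxed molecules of the two sides at ωB97M-V/def2-TZVP//B3LYP-D3(BJ)/def2-SVP in the gas phase. That leaves the height of the climb across the methods applied. With the saddle point and the minima on both sides kept as optimised at B3LYP-D3(BJ)/def2-SVP, the barrier in free energy (harmonic, 1 atm) above the separated molecules in the gas phase comes to 31.7 kcal/mol at B3LYP-D3(BJ)/def2-SVP, 41.3 kcal/mol at B3LYP/6-31G(d), 34.8 kcal/mol at B3LYP-D3(BJ)/def2-TZVP, 29.9 kcal/mol at PBE0-D3(BJ)/def2-SVP and 37.3 kcal/mol at ωB97M-V/def2-TZVP. The blind forecast of 33.0 kcal/mol for the barrier in free energy (harmonic, 1 atm) above the separated molecules at ωB97M-V/def2-TZVP//B3LYP-D3(BJ)/def2-SVP in the gas phase lies 4.3 kcal/mol under the calculated value.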